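`[H]/N=[C:3](\N)[CH2:2][CH2:9][CH:8]=[O:7]`

One bond has to form, C3-H8, and three bonds have to break: C8-H8, C2-C3 and C9-C8. The starting molecule is `[H]/N=[C:3](\N)[CH2:2][CH2:9][CH:8]=[O:7]`, a chain in which the amidine carbon C3 is joined through the two methylene carbons C2 and C9 to the aldehyde carbon C8.

What is left when these bonds have changed? H8 passes from the aldehyde carbon to C3, and the chain falls into three fragments: `[O+:7]#[C-:8]`, `[CH2:9]=[CH2:2]` and `[H]/N=[CH:3]\N`. In the drawn structures C2-C9 rises to a double bond, C8-O7 rises to a triple bond, and C8 keeps O7 alone as its neighbour.

How are the reacting atoms arranged at the saddle point? H8, C8, C9, C2 and C3 close a ring of five atoms there, and O7 stands outside it, attached to C8.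

On which structures do the energies rest? The saddle point and the minima on both sides of it were optimised at B3LYP-D3(BJ)/def2-SVP in the gas phase, and every other level named below is a single point on those structures. For what comes next, energies are given in electronic energy at B3LYP-D3(BJ)/def2-SVP in the gas phase, unless something else is named, and a barrier is counted from the minimum at the reactant end of the path.

How high is the climb at the level of the geometries? The calculation finds an 81.9 kcal/mol barrier in electronic energy above the minimum at the reactant end of the path at B3LYP-D3(BJ)/def2-SVP in the gas phase. Where does the path end? The three fragments lie at a 32.1 kcal/mol reaction energy in electronic energy between the minima at the two ends of the path at B3LYP-D3(BJ)/def2-SVP in the gas phase.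

What does the same method give when its dispersion term is left out? The answer is an 82.2 kcal/mol barrier in electronic energy above the minimum at the reactant end of the path at B3LYP/def2-SVP//B3LYP-D3(BJ)/def2-SVP in the gas phase, and the fragments come with a 29.6 kcal/mol reaction energy in electronic energy between the minima at the two ends of the path at B3LYP/def2-SVP//B3LYP-D3(BJ)/def2-SVP in the gas phase. As for the difference, set against B3LYP-D3(BJ)/def2-SVP, B3LYP/def2-SVP//B3LYP-D3(BJ)/def2-SVP moves the barrier, counted from the minimum at the reactant end of the path, by 0.3 kcal/mol, which counts as about the same, both in electronic energy in the gas phase.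

What does the third level give, which differs in both its parts? Here the computed result is an 86.5 kcal/mol barrier in electronic energy above the minimum at the reactant end of the path at M06-2X/def2-TZVP//B3LYP-D3(BJ)/def2-SVP in the gas phase, beside a 27.5 kcal/mol reaction energy in electronic energy between the minima at the two ends of the path at M06-2X/def2-TZVP//B3LYP-D3(BJ)/def2-SVP in the gas phase. Set against B3LYP-D3(BJ)/def2-SVP, M06-2X/def2-TZVP//B3LYP-D3(BJ)/def2-SVP raises the barrier, counted from the minimum at the reactant end of the path, by 4.6 kcal/mol, both in electronic energy in the gas phase.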